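The groups on and next to the reacting atoms can be read straight from the drawing: `C/C(c1cccnc1)=[C:3]1/[CH2:8][C:1](=O)[O:7]1>>CC(c1cccnc1)=[C:3]=[CH2:8].O=[C:1]=[O:7]`. The step drawn here, read from left to right, is a loss of carbon dioxide from a 4-alkylidene beta-lactone to an allene.

The reactant, `C/C(=[C:3]1/[CH2:8][C:1](=O)[O:7]1)c1cccnc1`, holds a ring of four atoms: C3, C8, C1 and O7 in that sequence round the ring, with O7 closing back onto C3. C3 is the ring carbon that bears the alkylidene group. It has no hydrogen, and its double bond runs out of the ring to a carbon that carries a methyl group and a pyridine ring. That pyridine ring is joined through a carbon with one ring carbon between it and the ring nitrogen. C8 is a methylene carbon with two hydrogens and no further substituent, and it stands between C3 and C1. C1 is the carbonyl carbon of the lactone, bound to its exocyclic oxygen and to the ring oxygen O7. O7 bears nothing beyond C1 and C3. The methyl group and the pyridine ring sit one atom away from C3, on the outer alkene carbon, and neither stands on a reacting atom itself.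

The products are the allene `[CH2:8]=[C:3]=C(C)c1cccnc1` and carbon dioxide, `O=[C:1]=[O:7]`. Two bonds break in the step: C8-C1 breaks and O7-C3 breaks. Both are ring bonds and they share no atom, so the ring opens into two fragments, one holding C3 and C8, the other C1 and O7. The remaining two ring bonds stay in place: C8-C3 rises to a double bond, and C1-O7 rises to a double bond. No bond forms between atoms that were apart in the reactant. C3 ends as the central carbon of the allene, double-bonded on one side to the methylene carbon C8 and on the other to the carbon with the methyl group and the pyridine ring. That outer double bond is drawn on both sides of the arrow. C1 ends as the carbon of carbon dioxide, with O7 as one of its two oxygens and the former carbonyl oxygen as the other. What the drawing shows is the bonding at the two ends, and no more than that. All the atoms of the reactant reappear in these two products, and the step has no other partner.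

Counted from the minimum at the reactant end of the path, the energies are electronic, at B3LYP-D3(BJ)/def2-SVP in the gas phase; how far a bond has come is measured by the share made of its change in Wiberg bond order from end to end of the path. The step has a barrier of 47.3 kcal/mol and a reaction energy of -3.6 kcal/mol. The saddle point in numbers: C8-C1 1.80 Å (bond order 0.54) and O7-C3 2.15 Å (bond order 0.20). 61%: so far, on the mean, the two breaking bonds have come at the saddle point; over 39 steps of the class, computed alike, the median is 61%, and the middle eight tenths run from 60% to 63%: this step lies at that median. Halved at the median of their reaction energies, -3.5 kcal/mol, these steps show a median of 62% at the saddle points of the more downhill half and of 61% in the other half: within a point of each other: in this class the two halves do not part; this step is of the more downhill half. Taken class by class, 159 classes computed alike: the classes' saddle points lie at a median of 26% in the third with the most downhill median reaction energies (-108.0 kcal/mol to -34.6 kcal/mol), 39% in the middle third, 51% in the third at the uphill end (-9.5 kcal/mol to +38.3 kcal/mol); this step's class, at -3.5 kcal/mol, belongs to the last third; for related steps textbooks know this direction, the more downhill the earlier the saddle point, as the Hammond postulate. Over the steps of this step's class the bond in C8-C1's place is the further along at the saddle point in 0 of every 100, the one in O7-C3's place in 97; in 3 the two are level or no call can be made; in this step O7-C3 is the further along. A next step of this step's class has 2 points to allow for around the class's median: eight of ten or more of its steps keep within that.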